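`COC(=O)[CH:1]=[N+:6]=[N-:3].CC[CH:9]=[S:8]`

Step notes, for later. On the diazo side, C1 carries one hydrogen and a methyl ester group; on the thiocarbonyl side, C9 carries one hydrogen and an ethyl group. The step as drawn: `COC(=O)[CH:1]=[N+:6]=[N-:3].CC[CH:9]=[S:8]>>CC[C@@H:9]1[N:3]=[N:6][C@H:1](C(=O)OC)[S:8]1`. As drawn, from left to right, this step is a 1,3-dipolar cycloaddition of a diazo compound to a thiocarbonyl group.

The left side has two molecules. Methyl diazoacetate, `COC(=O)[CH:1]=[N+:6]=[N-:3]`, has the chain C1, N6, N3 with double bonds drawn along it, a formal plus charge on N6 and a formal minus charge on the terminal nitrogen N3. Propanethial, `CC[CH:9]=[S:8]`, has S8 doubly bonded to C9, and S8 has no other neighbour. The right side is one neutral molecule, `CC[C@@H:9]1[N:3]=[N:6][C@H:1](C(=O)OC)[S:8]1`, with a ring of five atoms running C1, S8, C9, N3, N6. New on the product side are C1-S8 and N3-C9. C1-N6 drops to a single bond, and S8-C9 drops to a single bond. No pair of atoms comes apart entirely, and both formal charges are gone on the product side. C1 and C9 are drawn as stereocentres in the product, with a defined configuration at each.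

Electronic energies in the gas phase are used throughout; each reaction energy is taken between the separate, relaxed molecules of the two sides; one set of geometries, optimised at B3LYP-D3(BJ)/def2-SVP, serves both levels. This step's reaction energy is -25.4 kcal/mol at B3LYP-D3(BJ)/def2-SVP and -30.1 kcal/mol at ωB97M-V/def2-TZVP: a shift of -4.7 kcal/mol. Among the 71 steps counted for this class, the median shift is -5.2 kcal/mol, with eight of ten between -6.2 kcal/mol and -4.2 kcal/mol; among those counted, this step lies inside that span. For a further step of this class, the estimate of the reaction energy at ωB97M-V/def2-TZVP is the value at B3LYP-D3(BJ)/def2-SVP less 5.2 kcal/mol, give or take 1.0 kcal/mol, that span's farthest reach from its median; the margin tells how well the one level can stand in for the other in this class, not how accurate either is. Worked on this step, -25.4 kcal/mol less 5.2 kcal/mol makes -30.6 kcal/mol; the calculation at ωB97M-V/def2-TZVP has -30.1 kcal/mol; the difference, 0.5 kcal/mol, is inside the margin.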